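`CC(C)[C:1](=[S:7])[O:8][c:2]1ccccc1`

As drawn, C1 carries an isopropyl group, and the oxygen O8 next to it carries a phenyl ring through the ring carbon C2: `CC(C)[C:1](=[S:7])[O:8][c:2]1ccccc1>>CC(C)[C:1]([S:7][c:2]1ccccc1)=[O:8]`. As drawn, from left to right, this step is a 1,3 shift of an aryl group from oxygen to sulfur in O-aryl thiono compounds.

The molecule on the left is the thiono ester of isobutyric acid and phenol, with C1 as a thiocarbonyl carbon. The molecule on the right is the thioester of isobutyric acid and benzenethiol, with C1 as a carbonyl carbon. The two molecules are isomers. C2 passes from O8 to S7: C2-S7 is the new bond on the product side, and C2-O8 is gone. O8-C1 rises to a double bond, and C1-S7 drops to a single bond. O8 has two neighbours in the reactant, C1 and C2, and one in the product, C1. S7 has one neighbour in the reactant, C1, and two in the product, C1 and C2. C2 is bonded to two further ring carbons and bears no hydrogen. The branching carbon of the isopropyl group is bonded to C1 and bears two methyl groups.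

The two levels differ in how the energy is computed, not in the structures: the geometries are those of B3LYP-D3(BJ)/def2-SVP; by reaction energy is meant the difference between the reactant and the product, each at its lowest located minimum; the energies are electronic, in the gas phase. From M06-2X/def2-TZVP to ωB97M-V/def2-TZVP this step's reaction energy goes from -10.0 kcal/mol to -11.0 kcal/mol: a shift of -1.0 kcal/mol. Over 253 counted steps of this class, the same change of level shifts the reaction energy by -1.2 kcal/mol in the median, by -1.5 kcal/mol to -1.1 kcal/mol in eight of ten; not among those counted, this step lies over that span. On a further step of the class, take 1.2 kcal/mol off its reaction energy at M06-2X/def2-TZVP to estimate the one at ωB97M-V/def2-TZVP, give or take 0.3 kcal/mol, that span's farthest reach from its median; that margin is on the change of level alone. This step by the rule: -10.0 kcal/mol less 1.2 kcal/mol comes to -11.2 kcal/mol; at ωB97M-V/def2-TZVP the calculation gives -11.0 kcal/mol; the difference, 0.2 kcal/mol, is inside the margin; the rule aside, 1.0 kcal/mol separates the value at M06-2X/def2-TZVP from the value at ωB97M-V/def2-TZVP; a step beyond the span's end nearer the median can still lie inside the margin, which is the span's longer side.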